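`C1CC1S[C:5]([O:1][CH2:2][CH:3]=[CH2:7])=[S:8]`

Six atoms make up the ring in which the bonds change: O1, C2, C3, C7, S8 and C5. The reaction as drawn is `C1CC1S[C:5]([O:1][CH2:2][CH:3]=[CH2:7])=[S:8]>>C1CC1S[C:5](=[O:1])[S:8][CH2:7][CH:3]=[CH2:2]`.

The step drawn here, read from left to right, is a [3,3] rearrangement of an O-allylic thiono compound to the S-allylic thiolo compound, drawn as one step.

What can be read from the drawing alone? In the reactant, C5 carries O1, S8 and another sulfur, and that sulfur bears the cyclopropyl group outside the ring. O1 is tied through C2 to C3, and C3 is double-bonded to C7. C2 carries hydrogens besides its two ring neighbours, and C7 is a methylene end. One bond must form, S8-C7, and one must break, O1-C2. In the same step, C5-O1 rises to a double bond and S8-C5 drops to a single bond, while C2-C3 rises to a double bond and C3-C7 drops to a single bond.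

That drawing leaves the real questions open. How long are the two bonds at the saddle point? Where between reactant and product does that point lie? Does anything stand between the two ends? What does the passage cost?

Start from the ends of the path: the reactant has an O1-C2 distance of 1.44 Å at the reactant end of the path, and the product has an S8-C7 distance of 1.85 Å at the product end of the path. The saddle point then shows lengths of 2.61 Å for S8-C7 and 1.92 Å for O1-C2 at the transition state. Its ring is a chair: the six atoms lie roughly as in the chair form of cyclohexane, not as in its boat form.

Lengths of two different kinds of bond need a common scale. Here, the bond orders are of Wiberg's kind, in the IAO basis and the charges are IAO charges, at B3LYP-D3(BJ)/def2-SVP. On that scale, which of the two bonds has come further? The calculation has S8-C7 with a bond order of 0.29 at the transition state and O1-C2 with a bond order of 0.41. S8-C7 has covered 30% of the way to its product bond order, and O1-C2 has covered 54% of the way to its product bond order. O1-C2 is further along than S8-C7 at the transition state. What of the remaining ring bonds? Around C5 the saddle point holds C5-O1 with a bond order of 1.41 at the transition state and S8-C5 with a bond order of 1.40. The three-carbon chain has C2-C3 with a bond order of 1.36 and C3-C7 with a bond order of 1.58.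

Does O1 take up charge as it lets go of C2? The calculation sets -0.29 e on O1 at the reactant end of the path beside -0.39 e on O1 at the transition state.

How balanced is the whole change? On average the two forming and breaking bonds stand at 42% of their change in bond order, with a synchronicity of 0.71 at the transition state. Where does that place the saddle point? This is a central transition state. Does anything stand between the two ends? The path has a single stage.

That leaves the cost. Here the level is ωB97M-V/def2-TZVP//B3LYP-D3(BJ)/def2-SVP in the gas phase, energies are told in electronic energy and a barrier is measured from the reactant at its lowest located minimum, save where something else is named. Reaching the saddle point takes a barrier that comes to 29.7 kcal/mol in electronic energy above the reactant at its lowest located minimum at ωB97M-V/def2-TZVP//B3LYP-D3(BJ)/def2-SVP in the gas phase. And where does the step end? It ends with a reaction energy that comes to -15.2 kcal/mol in electronic energy between the reactant and the product, each at its lowest located minimum at ωB97M-V/def2-TZVP//B3LYP-D3(BJ)/def2-SVP in the gas phase.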